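Study notes on one step, starting from what the forecaster could see: the structures, the bonds that change, the level, the medium and the question asked. It could see no number from the calculation.

The step as drawn: `Cc1ccc([N:9]=[N+:5]=[N-:3])cc1.N#C[C:6](C#N)=[CH2:4]>>Cc1ccc([N:9]2[N:5]=[N:3][C:6](C#N)(C#N)[CH2:4]2)cc1`. The step drawn here, read from left to right, is a 1,3-dipolar cycloaddition of an azide to an alkene. Partner A is `Cc1ccc([N:9]=[N+:5]=[N-:3])cc1`, which bears N3, N5 and N9, and partner B is `[CH2:4]=[C:6](C#N)C#N`, which bears C4 and C6.

First, a reading of the drawing. N3 is the terminal nitrogen of the azide, N5 is the central one, and N9 carries the benzene ring with its methyl group. C4 is the methylene end of the alkene, and C6 carries both cyano groups. Two bonds form: N9-C4 and N3-C6. The drawn double bonds C4-C6 and N5-N9 each drop to a single bond. The product holds a five-membered ring.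

Now the forecast. The forecaster judged the azide to be the nucleophilic dipole and the alkene to be the electrophilic partner. The forecaster reasoned that N9 should attack the strongly electrophilic methylene carbon C4. Bond formation at the doubly substituted C6 should trail that attack. The forecaster pictured a transition state with N9-C4 well advanced, and it expected N3-C6 to be long and hardly started. It guessed a length for each of the two, with the bond to C6 the longer one. The forecaster thought the mildly donating tolyl group should help the barrier somewhat. The forecaster argued that the electron-poor alkene should speed the reaction, but that the cost of bringing two molecules together and of bending the azide should keep the free-energy barrier up. The forecaster concluded that a transition state with one bond part formed and the other hardly engaged should lie early on the overall coordinate.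

On to the calculation, geometry before anything else. The path has a single stage. The saddle point carries a single imaginary frequency of 453i cm-1. N9-C4 makes up 69% of the stretching of the two forming bonds in the imaginary mode, and N3-C6 makes up 31% of the stretching of the two forming bonds in the imaginary mode.

The optimised structure has N9-C4 measuring 1.92 Å at the transition state. The forecast of 2.05 Å for N9-C4 proved 0.13 Å too long, which counts as a hit. On the C6 side, the computed structure has N3-C6 measuring 2.39 Å. The forecast of 2.55 Å for N3-C6 proved 0.16 Å too long. For reference, the closed ring has N9-C4 measuring 1.46 Å at the product end of the path and N3-C6 measuring 1.54 Å.

Lengths alone leave out the electrons, so bond orders come next. Charges are IAO charges and bond orders are Wiberg bond orders in the IAO basis, at B3LYP-D3(BJ)/def2-SVP. The two forming bonds appear as N9-C4 with a bond order of 0.47 at the transition state and N3-C6 with a bond order of 0.24. The bonds already present in the reactants are worth a note too, with C4-C6 with a bond order of 1.37 and N5-N3 with a bond order of 2.20. In terms of progress, N9-C4 has made 48% of its change in bond order, and N3-C6 has made 26% of its change in bond order. The calculation also assigns a synchronicity of 0.69 at the transition state. On average the two forming bonds stand at 37% of their change in bond order at the transition state. The blind forecast that the transition state would be early holds: this is an early transition state.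

Charge between the partners is the next thing to write down. Partner A has given up 0.16 e of charge at the transition state, and partner B has taken up 0.16 e of charge at the transition state.

Energies come only now. Here the level is ωB97M-V/def2-TZVP//B3LYP-D3(BJ)/def2-SVP in the gas phase, energies are told in free energy (harmonic, 1 atm) and a barrier is measured from the separated molecules, save where something else is named. Start with the breakdown of the climb into its parts: the 16.7 kcal/mol of electronic energy to distort partner A, the 8.8 kcal/mol of electronic energy to distort partner B and the electronic interaction energy of -15.6 kcal/mol between them add up to the barrier of 9.9 kcal/mol in electronic energy above the separated molecules at B3LYP-D3(BJ)/def2-SVP in the gas phase. Comparing the two partners, the electronic distortion energy of partner B at B3LYP-D3(BJ)/def2-SVP in the gas phase, 8.8 kcal/mol, is smaller than that of partner A, 16.7 kcal/mol.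

Next, a quick check on the medium. With one continuum treatment, the barrier, counted from the separated molecules, falls by 1.8 kcal/mol on the way from the gas phase into a conductor-like polarizable continuum model of acetonitrile, at B3LYP-D3(BJ)/def2-SVP, in electronic energy. With the other, the barrier, counted from the separated molecules, falls by 2.8 kcal/mol on the way from the gas phase into the SMD (solvation model based on density) continuum model of acetonitrile, at B3LYP-D3(BJ)/def2-SVP, in electronic energy.

For the overall balance of the step, the calculation has a reaction energy of -5.2 kcal/mol in free energy (harmonic, 1 atm) between the separate, relaxed molecules of the two sides at ωB97M-V/def2-TZVP//B3LYP-D3(BJ)/def2-SVP in the gas phase.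

The final item is the free-energy barrier across several methods. Keeping the structures of the saddle point and of the minima on both sides as B3LYP-D3(BJ)/def2-SVP gave them, the barrier in free energy (harmonic, 1 atm) above the separated molecules in the gas phase is 23.1 kcal/mol at B3LYP-D3(BJ)/def2-SVP, 29.0 kcal/mol at B3LYP/6-31G(d), 26.9 kcal/mol at ωB97X-D/6-311+G(d,p), 25.6 kcal/mol at ωB97X-D/def2-SVP and 27.7 kcal/mol at ωB97M-V/def2-TZVP. The blind forecast of 22.0 kcal/mol for the barrier in free energy (harmonic, 1 atm) above the separated molecules at ωB97M-V/def2-TZVP//B3LYP-D3(BJ)/def2-SVP in the gas phase proved 5.7 kcal/mol too low.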